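Let us start with what the drawing shows. The diene `[CH2:1]=[CH:4]/[CH:8]=[CH:7]/Cl` is a four-carbon chain running C1, C4, C8, C7, and C7 carries the chlorine while C1 is a bare methylene end. The partner `O=C1[CH:5]=[CH:6]C(=O)C(F)=C1` is a six-membered ring with two carbonyl groups. C5 and C6 are joined by a double bond, each sits next to one carbonyl carbon, and the fluorine stands on the other ring double bond. In the product `O=C1C=C(F)C(=O)[C@H:6]2[CH2:1][CH:4]=[CH:8][C@@H:7](Cl)[C@@H:5]12` C1-C6 forms and C7-C5 forms. C4-C8 rises to a double bond, and C1-C4, C8-C7 and C6-C5 each drop to a single bond. The reacting atoms make a ring of six at the transition state, and the approach is endo.

What would we say with no computer at hand? The forecaster reasoned that the two flanking carbonyl groups and the distant fluorine should make the ring alkene eager to accept electrons. The chlorine was expected to leave the diene only moderately nucleophilic, so the forecaster thought that the barrier should be a little raised by it. For the reaction energy, the forecaster argued that trading two pi bonds for two sigma bonds should release much energy, and it reasoned that the chlorine and the lost conjugation of the ring would temper the gain.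

Now we need a convention: unless something else is named, an energy here is an electronic energy at ωB97M-V/def2-TZVP on geometries from B3LYP-D3(BJ)/def2-SVP in the gas phase, and a barrier is counted from the separated molecules. For the saddle point we get a barrier of 14.1 kcal/mol in electronic energy above the separated molecules at ωB97M-V/def2-TZVP//B3LYP-D3(BJ)/def2-SVP in the gas phase. On that height: the blind forecast of 13.0 kcal/mol for the barrier in electronic energy above the separated molecules at ωB97M-V/def2-TZVP//B3LYP-D3(BJ)/def2-SVP in the gas phase was 1.1 kcal/mol too low, which counts as a hit. The blind forecast of -31.0 kcal/mol for the reaction energy in electronic energy between the separate, relaxed molecules of the two sides at ωB97M-V/def2-TZVP//B3LYP-D3(BJ)/def2-SVP in the gas phase was 13.0 kcal/mol too high.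

That was the bare electronic number, and we walk on from it. With vibrations in their ground state, going from electronic energy to electronic energy with zero-point energy at B3LYP-D3(BJ)/def2-SVP in the gas phase raises the barrier, counted from the separated molecules, by 1.8 kcal/mol. For the thermal step, going from electronic energy to enthalpy at B3LYP-D3(BJ)/def2-SVP in the gas phase moves the barrier, counted from the separated molecules, by 0.9 kcal/mol, which counts as about the same. Next, going from electronic energy to free energy (harmonic, 1 atm) at B3LYP-D3(BJ)/def2-SVP in the gas phase raises the barrier, counted from the separated molecules, by 15.8 kcal/mol. With the soft vibrations handled separately, the calculation returns a barrier of 30.4 kcal/mol in free energy (low modes after Grimme, 1 atm) above the separated molecules at ωB97M-V/def2-TZVP//B3LYP-D3(BJ)/def2-SVP in the gas phase. The standard state of a free energy for dissolved species fixes every species at a reference concentration of one mole per litre in place of a reference pressure. Quoted that way, the same saddle point has a barrier of 28.0 kcal/mol in free energy (harmonic, 1 M) above the separated molecules at ωB97M-V/def2-TZVP//B3LYP-D3(BJ)/def2-SVP in the gas phase.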